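The first thought on seeing these structures would be a question: which ends of the two molecules should meet? The reaction as drawn is `CC(C)/[CH:1]=[S+:4]/[O-:6].C1CC1[C:3]#[CH:8]>>CC(C)[C@@H:1]1[S:4][O:6][C:3](C2CC2)=[CH:8]1`. As drawn, from left to right, this step is a 1,3-dipolar cycloaddition of a sulfine (a thiocarbonyl oxide) to an alkyne. Partner A is `CC(C)/[CH:1]=[S+:4]/[O-:6]`, which bears C1, S4 and O6, and partner B is `[CH:8]#[C:3]C1CC1`, which bears C3 and C8. In partner A, C1 carries an isopropyl group and a hydrogen and is double-bonded to S4; S4 bears a formal positive charge and O6 a formal negative charge. In partner B, C3 carries a cyclopropyl group and is triple-bonded to C8, which carries a hydrogen. Two bonds form, C1-C8 and O6-C3, and they close a five-membered ring of C1, S4, O6, C3 and C8. In the drawn product, C8-C3 is a double bond and C1-S4 a single bond.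

The forecaster reasoned that the cyclopropyl group on C3 would support a developing positive charge next to it. It concluded that C8 would act as the nucleophilic end of the alkyne and C3 as the electrophilic end. The forecaster judged that C1 beside the positive sulfur would be the electrophilic end of the dipole and that O6 would carry the negative charge. From this pairing one would expect C1-C8 to be clearly the shorter forming bond at the transition state and O6-C3 the longer one. The forecaster argued that an alkyne would resist reaction because its linear geometry must bend toward the dipole. It reasoned that the lost translational and rotational freedom would cost entropy, and it judged that a reactive sulfine would lower the cost somewhat. The forecaster inferred its estimate of the free-energy barrier above the complex from the balance of these costs. The forecaster pictured both forming bonds as still long and the triple bond as only partly rehybridized; it concluded that the transition state would sit centrally on the path.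

The calculation locates a saddle point with a single imaginary frequency of 394i cm-1, and the path runs in one stage. The optimised structure has a C1-C8 distance of 2.11 Å at the transition state. The forecast of 2.15 Å for C1-C8 is 0.04 Å longer than the calculated value and counts as a hit. For the carbon-oxygen contact, the same structure has an O6-C3 distance of 2.37 Å. The forecast of 2.40 Å for O6-C3 is 0.03 Å longer than the calculated value and counts as a hit. The finished ring has a C1-C8 distance of 1.51 Å at the product end of the path and an O6-C3 distance of 1.36 Å.

The bond orders are of Wiberg's kind, in the IAO basis and the charges are IAO charges, at B3LYP-D3(BJ)/def2-SVP. The bond order of C1-C8 at the transition state, 0.39, is larger than that of O6-C3, 0.22. Among the bonds of the partners, the saddle point has a bond order of 1.31 for C1-S4 at the transition state, a bond order of 2.45 for C8-C3 and a bond order of 1.16 for S4-O6. Measured against the whole path, C1-C8 stands at 39% of its change in bond order, and O6-C3 stands at 20% of its change in bond order. On average the two forming bonds stand at 29% of their change in bond order. On the position of the saddle point along the path: the blind forecast that the transition state would be central does not hold: the transition state is early. At the transition state, C1-C8 is further along than O6-C3, with a synchronicity of 0.69 at the transition state. Along the reaction motion itself, C1-C8 makes up 69% of the stretching of the two forming bonds in the imaginary mode, and O6-C3 makes up 31% of the stretching of the two forming bonds in the imaginary mode.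

The frontier orbitals offer two pairings across the partners. The gap from the HOMO of partner A to the LUMO of partner B at B3LYP-D3(BJ)/def2-SVP, 7.5 eV, is larger than the gap from the HOMO of partner B to the LUMO of partner A at B3LYP-D3(BJ)/def2-SVP, 4.9 eV. What remains is the energy of the step. Energies are given in free energy (harmonic, 1 M) at ωB97M-V/def2-TZVP//B3LYP-D3(BJ)/def2-SVP in the gas phase, unless something else is named, and a barrier is counted from the complex of the two partners. For the price of reaching the saddle point, the 12.7 kcal/mol of electronic energy to distort partner A, the 8.4 kcal/mol of electronic energy to distort partner B and the electronic interaction energy of -10.7 kcal/mol between them add up to the barrier of 10.4 kcal/mol in electronic energy above the separated molecules at B3LYP-D3(BJ)/def2-SVP in the gas phase. Over the whole step the calculation gives a reaction energy of -41.9 kcal/mol in free energy (harmonic, 1 M) between the minima at the two ends of the path at ωB97M-V/def2-TZVP//B3LYP-D3(BJ)/def2-SVP in the gas phase. The climb to the saddle point comes to a barrier of 28.1 kcal/mol in free energy (harmonic, 1 M) above the complex of the two partners at ωB97M-V/def2-TZVP//B3LYP-D3(BJ)/def2-SVP in the gas phase. The blind forecast of 24.0 kcal/mol for the barrier in free energy (harmonic, 1 M) above the complex of the two partners at ωB97M-V/def2-TZVP//B3LYP-D3(BJ)/def2-SVP in the gas phase lies 4.1 kcal/mol under the calculated value.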